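`O=[C:2]=[CH:3]F.CC(C)[CH:6]=[O:4]>>CC(C)[C@H:6]1[C@H:3](F)[C:2](=O)[O:4]1`

`CC[CH:3]=[C:2]=O.CC(C)[CH:6]=[O:4]>>CC[C@H:3]1[C:2](=O)[O:4][C@@H:6]1C(C)C`

The pair shown is made of two reactions of a single class: from left to right as drawn, a [2+2] cycloaddition of a ketene with a carbonyl compound to a beta-lactone each time.

One thing differs between the two drawings, the group on C3: a fluorine atom in the fluoro member, an ethyl group in the ethyl member. Left-hand side, each time: two separate molecules. One is the ketene, with C2 doubly bonded to C3 and to its own oxygen. The other is the aldehyde with an isopropyl group on C6, where C6 is doubly bonded to O4. Right-hand side, each time: one molecule, the beta-lactone. Its ring has four atoms. New on this side, for both members: C3-C6 forms and C2-O4 forms. The ring runs C3, C2, O4, C6 and back to C3. C3-C2 drops to a single bond, and C6-O4 drops to a single bond. Now the position of the changed group. On the left-hand side it is bonded directly to C3, an atom whose bonds change, and C3 is the ketene carbon that carries no oxygen. On the right-hand side it stands on C3 again, now a ring carbon bonded to both C2 and C6.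

What is compared throughout is the electronic reaction energy in the gas phase; right-hand side less left-hand side, taken between the separate, relaxed molecules of the two sides: that is either member's reaction energy; reactants and products keep the structures optimised at B3LYP-D3(BJ)/def2-SVP, at whichever level their energy is computed; reaction energies are ranked with their signs, the more negative being the lower, and not ranked at 1.0 kcal/mol or less apart.

At B3LYP/def2-SVP the reaction energy of the fluoro member is -40.3 kcal/mol and that of the ethyl member -29.0 kcal/mol; the difference comes to 11.3 kcal/mol, and the lower value belongs to the fluoro member.

The reaction energies at B3LYP-D3(BJ)/def2-SVP are -44.5 kcal/mol (the fluoro member) and -34.8 kcal/mol (the ethyl member), so that the fluoro member lies 9.7 kcal/mol lower.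

Run the ethyl member's reaction forwards and the fluoro member's backwards, on paper: the energy of that exchange is the ethyl member's reaction energy less the fluoro member's.

The fluoro member's reaction energy shifts by -4.2 kcal/mol between B3LYP/def2-SVP and B3LYP-D3(BJ)/def2-SVP; the ethyl member's shifts by -5.8 kcal/mol; the difference between the two changes by 1.6 kcal/mol, from +11.3 kcal/mol to +9.7 kcal/mol.

In this class, where 461 pairs of 357 reactions are counted, by size, reaction energies shift by 5.4 kcal/mol in the median and differences change by 0.9 kcal/mol; eight in ten differences change by no more than 1.5 kcal/mol; of 396 pairs with a lower member at B3LYP/def2-SVP, that member is still the lower at B3LYP-D3(BJ)/def2-SVP in 379, the other one in none, and the call is too close in 17; this pair is part of that count.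

In the case of one more pair from this class, the difference at B3LYP/def2-SVP is kept as the estimate at B3LYP-D3(BJ)/def2-SVP, with 1.5 kcal/mol either way covering eight cases out of ten; the lower member stays the lower in 379 of 396 pairs that can be ranked; for a single reaction energy the median shift is 5.4 kcal/mol, two times the difference's 0.9 kcal/mol or more; agreement between the two settings is counted; the accuracy of either level is a separate matter.

The rule, applied to this pair, misses by 1.6 kcal/mol, outside the 1.5 kcal/mol allowed; the fluoro member stays the lower member, at B3LYP/def2-SVP and at B3LYP-D3(BJ)/def2-SVP.

How often such an estimate holds was counted on some computed cases of the class; for further cases it may hold less often.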